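Both paths begin from the same two molecules, `C/[N:1]=[N+:3](\C)[N-:6]c1c(F)c(F)c(F)c(F)c1F` and `[CH:5]#[C:2]C(F)(F)F`. In the three-nitrogen molecule the chain runs N1, N3, N6: N1 and N3 each carry a methyl group, N3 bears a formal positive charge, and N6 bears a formal negative charge and the pentafluorophenyl ring. The alkyne has two distinct ends: C2 carries the trifluoromethyl group and C5 carries a hydrogen. The two ends of the nitrogen chain, N1 and N6, each take one alkyne carbon, and a ring of five atoms closes, made of N1, N3, N6 and the two carbons. In either product N1-N3 drops to a single bond and C2-C5 drops to a double bond.

The atoms are the same on each path, and the pairing is the fork. Path 2 forms N1-C2 and N6-C5, `C/[N:1]=[N+:3](\C)[N-:6]c1c(F)c(F)c(F)c(F)c1F.FC(F)(F)[C:2]#[CH:5]>>C[N:1]1[N:3](C)[N:6](c2c(F)c(F)c(F)c(F)c2F)[CH:5]=[C:2]1C(F)(F)F`, which places the carbon with the trifluoromethyl group next to N1. Path 1 forms N1-C5 and N6-C2, `C/[N:1]=[N+:3](\C)[N-:6]c1c(F)c(F)c(F)c(F)c1F.FC(F)(F)[C:2]#[CH:5]>>C[N:1]1[N:3](C)[N:6](c2c(F)c(F)c(F)c(F)c2F)[C:2](C(F)(F)F)=[CH:5]1`, which places that carbon next to N6. At the transition state of each path the reacting atoms form a ring of five atoms.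

Three matters stay open. How far have the two new bonds come at each transition state? How high does each barrier stand above the separated molecules? And where do the two transition states differ?

The new bonds come up now, and with them the charges on the alkyne carbons: the charges are IAO charges and the bond orders are of Wiberg's kind, in the IAO basis, at B3LYP-D3(BJ)/def2-SVP. Take path 2. Here N1-C2 has made 36% of its change in bond order at the transition state of path 2, and N6-C5 has made 29% of its change in bond order. Its two alkyne carbons are C2 with a charge of -0.11 e and C5 with a charge of -0.16 e.

Path 1 pairs the atoms the other way. In the calculation, N1-C5 has made 38% of its change in bond order at the transition state of path 1, and N6-C2 has made 19% of its change in bond order. Its two alkyne carbons are C5 with a charge of -0.13 e and C2 with a charge of -0.17 e.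

The energies come next, and they share one convention: unless something else is named, an energy here is an electronic energy at ωB97M-V/def2-TZVP on geometries from B3LYP-D3(BJ)/def2-SVP in the gas phase, and a barrier is counted from the separated molecules. For the two transition states, going from path 1 to path 2 lowers the barrier in electronic energy above the separated molecules at ωB97M-V/def2-TZVP//B3LYP-D3(BJ)/def2-SVP in the gas phase by 3.5 kcal/mol, from 15.3 kcal/mol to 11.8 kcal/mol. Path 2 is favoured over path 1, of the paths computed.

Where do the two structures part? Do the nitrogen ends of the chain differ? The two paths are about the same in the charge on N1 and the charge on N6, all at the transition state. How do the transition states stand along their paths? The transition state is early in both paths, and at the transition state of path 1, N1-C5 is further along than N6-C2.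

What of the two products, with the trifluoromethyl group at its two different ring positions? The reaction energy in electronic energy between the separate, relaxed molecules of the two sides at ωB97M-V/def2-TZVP//B3LYP-D3(BJ)/def2-SVP in the gas phase on path 1, -58.8 kcal/mol, is lower than that on path 2, -57.3 kcal/mol. A second pair of barriers stands beside the pair already given: the barrier in electronic energy above the separated molecules at B3LYP-D3(BJ)/def2-SVP in the gas phase on path 2, 5.1 kcal/mol, is lower than that on path 1, 8.4 kcal/mol.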